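What do the drawn structures alone tell us? Both members start from a five-membered ring, `C[c:8]1[cH:9][n:7]o[c:6]1N` and `N[c:6]1o[n:7][cH:9][cH:8]1`. In each, C6 carries an amino group and is bonded to the ring oxygen, which is also bonded to N7. The step is `C[c:8]1[cH:9][n:7]o[c:6]1N>>C[C:8]1=[CH:9][N:7]2O[C:6]21N` for one member and `N[c:6]1o[n:7][cH:9][cH:8]1>>N[C:6]12O[N:7]1[CH:9]=[CH:8]2` for the other. The bond C6-N7 forms across the ring, and the product is a bicycle in which a three-membered ring shares that bond with a four-membered ring. The single change in the pair stands on C8, which bears a methyl group in one member and a hydrogen in the other. C8 is the neighbour of C6 and takes part in no bond that forms.

What should such a neighbouring group do to the barrier? The forecaster reasoned that the methyl group would steady the starting ring a little by donation. It reasoned that the same group would steady the localising double bond between C8 and C9 to a like degree, and it expected these two effects to cancel for the greater part. The forecaster thought that the methyl group would be pushed toward the amino group as C6 becomes tetrahedral, and that this should take back some of the benefit. The two barriers were expected to lie nearly on top of each other.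

Before any energy can answer, the convention has to be known: energies are given in electronic energy at ωB97M-V/def2-TZVP//B3LYP-D3(BJ)/def2-SVP in the gas phase, unless something else is named, and a barrier is counted from the minimum at the reactant end of the path. On which member stands where: the blind forecast that the two barriers would come out about the same does not hold: the barrier in electronic energy above the minimum at the reactant end of the path at ωB97M-V/def2-TZVP//B3LYP-D3(BJ)/def2-SVP in the gas phase for the hydrogen member, 79.0 kcal/mol, is higher than that for the methyl member, 77.8 kcal/mol. The difference itself is the next thing to know, and in the calculation the barrier in electronic energy above the minimum at the reactant end of the path at ωB97M-V/def2-TZVP//B3LYP-D3(BJ)/def2-SVP in the gas phase of the methyl member lies 1.2 kcal/mol below that of the hydrogen member. The blind forecast of 0.6 kcal/mol for the gap between the two barriers in electronic energy above the minimum at the reactant end of the path at ωB97M-V/def2-TZVP//B3LYP-D3(BJ)/def2-SVP in the gas phase came out 0.6 kcal/mol too small.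

How far has the new bond come at each saddle point? That needs a definition: by bond order is meant the Wiberg bond order in the IAO basis, by charge the IAO charge, at B3LYP-D3(BJ)/def2-SVP. For C6-N7, the share of its change in bond order that C6-N7 has made at the transition state of the hydrogen member, 46%, is larger than that at the transition state of the methyl member, 40%. As to the place of the saddle point on the path, the transition state is central in both members. What charge sits on the two atoms that join? Here the two members are about the same in the charge on C6 and the charge on N7, all at the transition state. Where does the step end? At the product side, the reaction energy in electronic energy between the minima at the two ends of the path at ωB97M-V/def2-TZVP//B3LYP-D3(BJ)/def2-SVP in the gas phase for the methyl member, 65.2 kcal/mol, is lower than that for the hydrogen member, 69.2 kcal/mol. Does the geometry's own level give other barriers? The methyl member has an 80.9 kcal/mol barrier in electronic energy above the minimum at the reactant end of the path at B3LYP-D3(BJ)/def2-SVP in the gas phase for the methyl member. The hydrogen member has an 82.6 kcal/mol barrier in electronic energy above the minimum at the reactant end of the path at B3LYP-D3(BJ)/def2-SVP in the gas phase for the hydrogen member.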